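Let us start with what stands on the board. The azide is `CC[N:1]=[N+:2]=[N-:8]`: an ethyl group sits on N1, N2 in the middle carries the formal positive charge, and N8 at the far end carries the formal negative charge and no substituent. Its partner is `CC(=O)c1ccc([C:4]#[CH:3])cc1`: C3 bears only its hydrogen, C4 bears a benzene ring, and that ring has an acetyl group para to C4. C3 and C4 are joined by the triple bond.

Two new bonds have to form between these molecules, and the ends can pair in two ways. One arm of the fork is `CC[N:1]=[N+:2]=[N-:8].CC(=O)c1ccc([C:4]#[CH:3])cc1>>CC[n:1]1[n:2][n:8][c:4](-c2ccc(C(C)=O)cc2)[cH:3]1`: N1-C3 forms and N8-C4 forms. C4 and its aryl ring end up bonded to N8, away from the ethyl group, and we call this the substituted carbon at terminal nitrogen path. The other arm is `CC[N:1]=[N+:2]=[N-:8].CC(=O)c1ccc([C:4]#[CH:3])cc1>>CC[n:1]1[n:2][n:8][cH:3][c:4]1-c1ccc(C(C)=O)cc1`: N1-C4 forms and N8-C3 forms. Here C4 and its aryl ring end up bonded to N1, right beside the ethyl group, and we call this the substituted carbon at substituted nitrogen path. In both products, three nitrogens and two carbons close a ring of five atoms.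

From the structures alone, the forecaster expected two effects pulling in opposite directions. The forecaster reasoned that the acetyl group would draw electron density through the ring and leave the alkyne somewhat electron poor. It thought that the filled orbital of the azide would be concentrated at N8 (a mistake, since that orbital is largest on the substituted nitrogen, N1) and the empty orbital of the alkyne at C3, and that this pairing would favour the N8-C3 bond. The forecaster judged that this preference would be weak because the acetyl group would act only through the ring. The forecaster argued that forming N1-C4 would bring the aryl ring and the ethyl group into one region of the forming ring, and that this would be felt at the transition state. The forecaster expected that the two preferences would be comparable and that the two barriers would come out about the same.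

Energies are given in electronic energy at ωB97M-V/def2-TZVP//B3LYP-D3(BJ)/def2-SVP in the gas phase and a barrier is counted from the separated molecules, unless something else is named. Now the two barriers. The blind forecast that the two barriers would come out about the same does not hold: the barrier in electronic energy above the separated molecules at ωB97M-V/def2-TZVP//B3LYP-D3(BJ)/def2-SVP in the gas phase on the substituted carbon at terminal nitrogen path, 19.6 kcal/mol, is higher than that on the substituted carbon at substituted nitrogen path, 18.0 kcal/mol. The blind forecast of 0.7 kcal/mol for the gap between the two barriers in electronic energy above the separated molecules at ωB97M-V/def2-TZVP//B3LYP-D3(BJ)/def2-SVP in the gas phase came out 0.9 kcal/mol too small.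

On the board we now draw the two saddle points side by side, and the barrier in electronic energy above the separated molecules at ωB97M-V/def2-TZVP//B3LYP-D3(BJ)/def2-SVP in the gas phase of the substituted carbon at substituted nitrogen path lies 1.6 kcal/mol below that of the substituted carbon at terminal nitrogen path. Of the two arms of our fork, the substituted carbon at substituted nitrogen path is favoured over the substituted carbon at terminal nitrogen path, of the paths computed.

Now we look inside the two transition states. In each, the reacting atoms form a ring of five atoms. To ask how far each bond has come, we need a measure. The bond orders are of Wiberg's kind, in the IAO basis, at B3LYP-D3(BJ)/def2-SVP. The transition state is early in both paths.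

We take the bonds one arm at a time. N1-C3 stands at 24% of its change in bond order at the transition state of the substituted carbon at terminal nitrogen path, and N8-C4 stands at 19% of its change in bond order. N1-C3 and N8-C4 are about equally far along at the transition state of the substituted carbon at terminal nitrogen path.

Then the other arm, with its partners exchanged. N8-C3 stands at 24% of its change in bond order at the transition state of the substituted carbon at substituted nitrogen path, and N1-C4 stands at 20% of its change in bond order. N8-C3 and N1-C4 are about equally far along at the transition state of the substituted carbon at substituted nitrogen path.

Now both arms at once. The two paths are about the same in the mean share of their change in bond order that the two forming bonds have made and the synchronicity, all at the transition state.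

We turn to the two products on the right of the board. The reaction energy in electronic energy between the separate, relaxed molecules of the two sides at ωB97M-V/def2-TZVP//B3LYP-D3(BJ)/def2-SVP in the gas phase on the substituted carbon at substituted nitrogen path, -74.4 kcal/mol, is higher than that on the substituted carbon at terminal nitrogen path, -76.7 kcal/mol.

One comparison remains for the board. The barrier in electronic energy above the separated molecules at B3LYP-D3(BJ)/def2-SVP in the gas phase on the substituted carbon at terminal nitrogen path, 14.2 kcal/mol, is higher than that on the substituted carbon at substituted nitrogen path, 12.4 kcal/mol.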